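`C/[CH:9]=[CH:8]/[CH:3]=[CH2:4].C=CC(=O)[CH:5]=[CH2:1]`

Six atoms, C4, C3, C8, C9, C5 and C1, make up the ring of reacting atoms at the saddle point of the reaction `C/[CH:9]=[CH:8]/[CH:3]=[CH2:4].C=CC(=O)[CH:5]=[CH2:1]>>C=CC(=O)[C@H:5]1[C@H:9](C)[CH:8]=[CH:3][CH2:4][CH2:1]1`. As drawn, from left to right, this step is a Diels-Alder reaction. The diene is `[CH2:4]=[CH:3]/[CH:8]=[CH:9]/C`: its chain runs from the methylene end C4 through C3 and C8 to C9, with the double bonds C4-C3 and C8-C9 joined by the single bond C3-C8, and C9 carries a methyl group. Its partner, `C=CC(=O)[CH:5]=[CH2:1]`, is a ketone with a vinyl group on each side of the carbonyl group; the vinyl group that reacts has the double bond C1-C5, with C1 as its methylene end and C5 attached to the carbonyl carbon. The saddle point is exo, with the ketone's carbonyl group s-cis to the reacting double bond C1-C5. Two bonds form, C4-C1 and C9-C5. C4-C3, C8-C9 and C1-C5 each drop to a single bond, and C3-C8 rises to a double bond. The product `C=CC(=O)[C@@H:5]1[CH2:1][CH2:4][CH:3]=[CH:8][C@H:9]1C` holds a new six-membered carbon ring, in which C4 and C1 are methylene groups and C9 and C5 are stereocentres, each bearing one hydrogen. The two barriers told here count from the separated molecules; in this class two molecules meet at the saddle point; all at B3LYP-D3(BJ)/def2-SVP in the gas phase, the geometries and harmonic frequencies too. At absolute zero the vibrations still hold energy, the zero-point energy; its change up to the saddle point corrects the electronic barrier. +2.1 kcal/mol: that is the correction of this step, whose barrier is 7.8 kcal/mol in electronic energy and 9.9 kcal/mol with zero-point energy. Counted over 3,922 of the class's steps, the correction has a median of +1.7 kcal/mol; the middle four fifths reach from +1.3 kcal/mol to +2.1 kcal/mol; the step told here lies at the upper end of that range. On a further step of the class add 1.7 kcal/mol to the electronic barrier and keep a margin of 0.4 kcal/mol: that held in at least four of five counted steps. Here: 7.8 kcal/mol plus 1.7 kcal/mol makes 9.5 kcal/mol, against 9.9 kcal/mol computed: 0.4 kcal/mol apart, inside the margin. B3LYP-D3(BJ)/def2-SVP puts this step's electronic barrier too low: on the same geometries ωB97M-V/def2-TZVP gives 15.2 kcal/mol.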